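Which bonds have to be made and broken in `c12cc(cc(Oc3cnc(cn3)C(=O)N(C)C)c1cc(C)o2)C(N(c1ncc(CC)n[c:3]1)C[CH:6]=[CH2:1])=O>>c1c(Oc2c3c(cc(C(=O)N4c5ncc(CC)n[c:3]5[C@H:6]([CH2:1])C4)c2)oc(C)c3)ncc(C(N(C)C)=O)n1`? C6-C3 forms, C1-C6 becomes a single bond, and no bond breaks. The step is a closure of a five-membered ring by an aryl radical on an allyl group.

What sits on the reacting atoms? C3 is a ring carbon with an open valence, bonded to a ring nitrogen and to the ring carbon that carries the amide nitrogen. That ring holds two nitrogens, and an ethyl group stands on the carbon next to the nitrogen beside C3. C6 is the inner carbon of the allyl group, joined through a methylene to the same amide nitrogen, and C1 is its terminal methylene. The amide nitrogen also carries a carbonyl group. In the product, C6 is a ring carbon bearing C1, and the open valence is drawn on C1.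

A sceptic wants the geometry settled before any energy. How close do C6 and C3 have to come at the transition state, and what has happened to C1-C6 there? The computed structure shows C6-C3 of length 2.22 Å in the transition state and a C1-C6 distance of 1.35 Å at the saddle point. Those two figures need a scale. For scale, the calculation holds a C1-C6 distance of 1.32 Å at the path's start, a C1-C6 distance of 1.48 Å at the path's product end and a C6-C3 distance of 1.52 Å in the path's last minimum.

What remains to be known is the energy: what is the barrier, and where do the two sides lie? Now the energies: gas-phase free energy (298 K, 1 atm, Grimme's treatment of low modes) is meant, measured from the path's first minimum. The neural network potential OrbMol v2 produced the energies and coordinates. The calculation returns a barrier of 6.2 kcal/mol. For the balance of the step, it has a -27.5 kcal/mol reaction energy, between the path's two minima. The path began from one initial conformer. The potential was built to copy ωB97M-V with def2-TZVPD.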